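Which bonds have to be made and which broken in `N#Cc1ccc([N:2]=[N+:1]=[N-:5])cc1.C[C:7]#[C:8]C(F)(F)F>>C[c:7]1[n:2](-c2ccc(C#N)cc2)[n:1][n:5][c:8]1C(F)(F)F`? Two new bonds form, N2-C7 and N5-C8, and the drawing shows no bond that breaks outright. N2 is the azide nitrogen that carries the aryl ring with its cyano group, and N5 is the terminal azide nitrogen. C7 carries the methyl group and C8 the trifluoromethyl group. The product holds a five-membered ring of three nitrogen atoms and two carbon atoms. The step drawn here, read from left to right, is a 1,3-dipolar cycloaddition of an azide to an alkyne.

A sceptic takes no barrier on trust without asking where it comes from. What is the barrier at each level available here, and by how much do those levels differ? The saddle point and the minima on both sides were optimised at B3LYP-D3(BJ)/def2-SVP, and every other level below is a single point on those geometries. Here the level is B3LYP-D3(BJ)/def2-SVP in the gas phase, energies are told in electronic energy and a barrier is measured from the separated molecules, save where something else is named. For this step the calculation gives a 13.7 kcal/mol barrier above the separated molecules, in electronic energy at B3LYP-D3(BJ)/def2-SVP in the gas phase. And what separates the two sides of the reaction? Here the answer is a -70.1 kcal/mol reaction energy between the separate, relaxed molecules of the two sides, in electronic energy at B3LYP-D3(BJ)/def2-SVP in the gas phase.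

What does another level make of the same structures? Take M06-2X/6-31G(d) next. This single point yields a 17.1 kcal/mol barrier above the separated molecules, in electronic energy at M06-2X/6-31G(d)//B3LYP-D3(BJ)/def2-SVP in the gas phase. For the two sides it has a -76.2 kcal/mol reaction energy between the separate, relaxed molecules of the two sides, in electronic energy at M06-2X/6-31G(d)//B3LYP-D3(BJ)/def2-SVP in the gas phase. How far apart are the two barriers? From B3LYP-D3(BJ)/def2-SVP to M06-2X/6-31G(d)//B3LYP-D3(BJ)/def2-SVP the barrier, counted from the separated molecules, rises by 3.4 kcal/mol; both barriers are in electronic energy in the gas phase.

What of M06-2X/6-311+G(d,p), which differs from the previous level in its basis set? Its single point yields an 18.9 kcal/mol barrier above the separated molecules, in electronic energy at M06-2X/6-311+G(d,p)//B3LYP-D3(BJ)/def2-SVP in the gas phase. Between the two sides stands a -70.9 kcal/mol reaction energy between the separate, relaxed molecules of the two sides, in electronic energy at M06-2X/6-311+G(d,p)//B3LYP-D3(BJ)/def2-SVP in the gas phase. One number is still missing, the shift against the level of the geometries. From B3LYP-D3(BJ)/def2-SVP to M06-2X/6-311+G(d,p)//B3LYP-D3(BJ)/def2-SVP the barrier, counted from the separated molecules, rises by 5.2 kcal/mol; both barriers are in electronic energy in the gas phase.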